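The reacting atoms of `C[N+:2](C)([CH2-:6])[CH2:5][CH2:8]C(F)(F)F>>C[N:2](C)[CH3:6].FC(F)(F)[CH:8]=[CH2:5]` form a short chain around a charged centre. N2 carries the formal positive charge and four carbon groups: two methyl groups, the methylene carbon C5 and the carbon C6, which carries the formal negative charge. C5 is joined to C8, and C8 bears the trifluoromethyl group and the hydrogen H8. Read from left to right, the drawing requires one new bond, H8-C6, and two broken ones, H8-C8 and C5-N2. C8-C5 rises to a double bond. N2 ends up in a neutral tertiary amine, where C6 is a methyl group, and the trifluoromethyl group stays on C8 of the alkene.

As drawn, from left to right, this step is an alpha',beta elimination of a free ammonium ylide over five centres, the ylide carbon taking the beta hydrogen, giving an alkene and a tertiary amine.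

One saddle point can be quoted with several barriers, each correct for its own setting. How high is this one? How far does its height move when the level of theory changes on one and the same set of geometries? What does a continuum solvent do to it? And where does the step end in energy?

A barrier needs a stated convention: barriers are counted from the reactant at its lowest located minimum; unless something else is named they are given in electronic energy, in the gas phase, at ωB97M-V/def2-TZVP//B3LYP-D3(BJ)/def2-SVP. In these terms the calculation gives a barrier in electronic energy above the reactant at its lowest located minimum at ωB97M-V/def2-TZVP//B3LYP-D3(BJ)/def2-SVP in the gas phase that comes to 8.3 kcal/mol.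

The geometries can stay fixed while the energy method changes. On the geometries optimised at B3LYP-D3(BJ)/def2-SVP, the saddle point's and those of the minima on both sides, the barrier in electronic energy above the reactant at its lowest located minimum in the gas phase comes to 2.4 kcal/mol at B3LYP-D3(BJ)/def2-SVP, 8.2 kcal/mol at M06-2X/def2-TZVP, 6.9 kcal/mol at ωB97X-D/6-311+G(d,p) and 8.3 kcal/mol at ωB97M-V/def2-TZVP. Two of these figures also stand as shifts against the level that produced the geometries. Set against B3LYP-D3(BJ)/def2-SVP, M06-2X/def2-TZVP//B3LYP-D3(BJ)/def2-SVP raises the barrier, counted from the reactant at its lowest located minimum, by 5.8 kcal/mol, both in electronic energy in the gas phase. Likewise, set against B3LYP-D3(BJ)/def2-SVP, ωB97X-D/6-311+G(d,p)//B3LYP-D3(BJ)/def2-SVP raises the barrier, counted from the reactant at its lowest located minimum, by 4.5 kcal/mol, both in electronic energy in the gas phase.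

Solvent enters last, with two solvents, each treated by two continuum models. Going from the gas phase to a conductor-like polarizable continuum model of acetonitrile at B3LYP-D3(BJ)/def2-SVP, in electronic energy, raises the barrier, counted from the reactant at its lowest located minimum, by 5.2 kcal/mol. For the same solvent in the second model, going from the gas phase to the SMD (solvation model based on density) continuum model of acetonitrile at B3LYP-D3(BJ)/def2-SVP, in electronic energy, raises the barrier, counted from the reactant at its lowest located minimum, by 6.6 kcal/mol. The other solvent comes next. Going from the gas phase to a conductor-like polarizable continuum model of toluene at B3LYP-D3(BJ)/def2-SVP, in electronic energy, raises the barrier, counted from the reactant at its lowest located minimum, by 2.9 kcal/mol. In its second model, going from the gas phase to the SMD (solvation model based on density) continuum model of toluene at B3LYP-D3(BJ)/def2-SVP, in electronic energy, raises the barrier, counted from the reactant at its lowest located minimum, by 2.8 kcal/mol.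

What remains is where the step leads, the amine and the alkene. The step shows a reaction energy of -44.7 kcal/mol in electronic energy between the minima at the two ends of the path at B3LYP-D3(BJ)/def2-SVP in the gas phase. It also has a reaction energy of -39.8 kcal/mol in electronic energy between the minima at the two ends of the path at ωB97M-V/def2-TZVP//B3LYP-D3(BJ)/def2-SVP in the gas phase.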